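`Fc1c(F)c(F)c([N:8]=[N+:7]=[N-:3])c(F)c1F.C[C:1]([N+](=O)[O-])=[CH2:4]`

Let us begin with what we can read off the board. One molecule carries a chain of three nitrogens: N3 stands bare at the end of it, and N8 at the other end bears a benzene ring with five fluorines. The other molecule is a substituted alkene: C1 carries a methyl group and a nitro group, and C4 is a plain methylene end. Partner A is `[N-:3]=[N+:7]=[N:8]c1c(F)c(F)c(F)c(F)c1F`, which bears N3, N7 and N8, and partner B is `[CH2:4]=[C:1](C)[N+](=O)[O-]`, which bears C1 and C4.

Now we look at what has to happen. Two bonds form, N8-C1 and N3-C4. C1-C4 drops to a single bond, and so does N8-N7. The product is drawn with a ring of five atoms.

Before we look at any number, we can hear how the forecaster argued from these drawings. The forecaster reasoned that the filled orbital of partner A would feed the empty orbital of partner B. It reasoned that those orbitals would have their largest lobes on N3 and C4 (a mistake for the azide, whose highest filled orbital has its larger lobe on the substituted nitrogen, N8), so on that premise N3-C4 should run further along. N8-C1 should trail, with the fluorinated ring pulling electrons from N8 and with C1 bearing its nitro group. The forecaster expected N8-C1 to stay noticeably longer than N3-C4 at the transition state. For the height of the barrier, the fluorinated ring should weaken partner A as a donor, while the strongly activated partner B should offset part of that cost.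

So we go to the saddle point. It has a single imaginary frequency of 415i cm-1, and the path has a single stage. The optimised structure has 2.21 Å for N8-C1 and 1.98 Å for N3-C4 at the transition state. Concerning the distance to the substituted carbon, the forecast of 2.40 Å for N8-C1 came out 0.19 Å too long. The forecast of 2.10 Å for N3-C4 came out 0.12 Å too long, which counts as a hit.

How far has each bond come? The charges are IAO charges and the bond orders are of Wiberg's kind, in the IAO basis, at B3LYP-D3(BJ)/def2-SVP. The new bonds stand at an N8-C1 bond order of 0.27 at the transition state and an N3-C4 bond order of 0.46. For the balance between these two, the blind forecast that N3-C4 would be further along than N8-C1 at the transition state holds: at the transition state, N3-C4 is further along than N8-C1. In the old multiple bonds we read an N8-N7 bond order of 1.36 at the transition state and a C1-C4 bond order of 1.44. The two forming bonds have made 37% of their change in bond order on average, and the saddle point is early.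

Energies come next, and we fix the convention on the board: unless something else is named, an energy here is an electronic energy at ωB97M-V/def2-TZVP on geometries from B3LYP-D3(BJ)/def2-SVP in the gas phase, and a barrier is counted from the complex of the two partners. What does it take to bend each partner into shape? The electronic distortion energy of partner B at B3LYP-D3(BJ)/def2-SVP in the gas phase, 9.1 kcal/mol, is smaller than that of partner A, 23.3 kcal/mol.

And how high is the climb? The calculation reaches a barrier in electronic energy above the complex of the two partners at ωB97M-V/def2-TZVP//B3LYP-D3(BJ)/def2-SVP in the gas phase that comes to 23.1 kcal/mol. The blind forecast of 17.0 kcal/mol for the barrier in electronic energy above the complex of the two partners at ωB97M-V/def2-TZVP//B3LYP-D3(BJ)/def2-SVP in the gas phase came out 6.1 kcal/mol too low.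

Where does the step end? Past the saddle point we arrive at a reaction energy of -23.4 kcal/mol in electronic energy between the minima at the two ends of the path at ωB97M-V/def2-TZVP//B3LYP-D3(BJ)/def2-SVP in the gas phase.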